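Which bonds have to be made and broken, and between which labelled atoms, in `C/[N:4]=[N+:6](\C)[N-:1]C(=O)C(F)(F)F.C[C:8](CC#N)=[CH2:3]>>C[N:4]1[N:6](C)[N:1](C(=O)C(F)(F)F)[C@:8](C)(CC#N)[CH2:3]1`?

The step drawn here, read from left to right, is a 1,3-dipolar cycloaddition of an azimine to an alkene.

Two bonds form: N4-C3 and N1-C8. N4-N6 drops to a single bond, and C3-C8 drops to a single bond. Nothing is cut apart: every atom of the two molecules stays in the one product.

What is the first molecule, then? The azimine `C/[N:4]=[N+:6](\C)[N-:1]C(=O)C(F)(F)F` is a chain of three nitrogens, N4, N6 and N1, with N6 in the middle. N6 carries a formal positive charge, has its double bond to N4 and is joined to N1 by a single bond. N1 carries a formal negative charge.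

What sits on those three nitrogens? N4 bears a methyl group, and N6 bears a methyl group as well. N1 bears a trifluoroacetyl group: the carbonyl carbon is bonded directly to N1, and a trifluoromethyl group stands on that carbonyl carbon.

And the second molecule? The alkene `[CH2:3]=[C:8](C)CC#N` has its double bond between C3 and C8. C3 is a methylene end, with two hydrogens and no other group. C8 bears a methyl group and a cyanomethyl group, whose methylene links C8 to the cyano group.

Which end of the chain meets which end of the alkene? N4, with its methyl group, bonds to C3, the methylene end. N1, with its trifluoroacetyl group, bonds to C8, the carbon with the methyl and cyanomethyl groups. N6, in the middle of the chain, gains no new bond to carbon.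

What stands at the end of the arrow? The product `C[N:4]1[CH2:3][C@@:8](C)(CC#N)[N:1](C(=O)C(F)(F)F)[N:6]1C` is a saturated ring of five atoms, three nitrogens in a row and two carbons. Going round it, one passes N4, N6, N1, C8 and C3, and C3 is bonded back to N4. All the groups stay where they were. C8 now has four neighbours other than hydrogen: N1, C3, the methyl carbon and the cyanomethyl carbon. It is a stereocentre as drawn. The formal charges of N6 and N1 are gone from the drawing.

Which shape does the transition state of this step have? It is endo.

How far a bond has come means the share that it has made of its change in Wiberg bond order between the path's two ends; energies are electronic, at B3LYP-D3(BJ)/def2-SVP, in the gas phase, counted from the complex of the two partners. 10.3 kcal/mol up to the saddle point, -39.1 kcal/mol from end to end of the path. At the saddle point N4-C3 measures 2.14 Å (bond order 0.38) and N1-C8 measures 2.19 Å (bond order 0.28).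

34%: so far, on the mean, the two forming bonds have come at the saddle point; over 45 steps of the class, computed alike, the median is 39%, and the middle eight tenths run from 35% to 41%: this step lies at the lower edge of that span, within a point of its end. Up to a reaction energy of -26.9 kcal/mol, their median, these steps make up the more downhill half, with saddle points at a median of 38%; the other half at 40%: in this class the bonds have come less far at the saddle points of the more downhill steps; this step is of the more downhill half. Beside two other classes computed alike, from the most downhill on, each with its median reaction energy and the median of how far the bonds have come at its saddle points: 223 steps of the kind a 1,3-dipolar cycloaddition of a nitrone to an alkyne: -43.3 kcal/mol, 31%; this step's own class, 45 steps: -26.9 kcal/mol, 39%; 284 steps of the kind a four-electron ring opening of a 1-azetine: -6.2 kcal/mol, 46%. Within 4 points of the median of this step's class: there lie eight of ten or more of its steps, and so much a next step of the class has to allow for; less far the more downhill that next step is.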